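Let us start with what is drawn on the board. The reactant is `C/C=C\CC(C)=C=O`, and with labels it reads `C[C:4](C/[CH:2]=[CH:5]\C)=[C:1]=O`. C1 is the carbon that carries the oxygen, and it is doubly bonded to C4. C4 carries a methyl group and a methylene group. That methylene is the only link to C2, one end of the cis double bond. The other alkene end, C5, carries a methyl group of its own.

The product is `C[CH:5]1[C:1](=O)[C:4]2(C)C[CH:2]12`. Two new bonds are needed. C4-C2 forms, and C5-C1 forms. The four reacting atoms close a ring of four, a cyclobutanone. C4, the methylene carbon and C2 make a ring of three at the same time, so the product is bicyclic. On the drawing, C4-C1 drops to a single bond, and C2-C5 drops to a single bond as well.

What would one say from the structures alone? The forecaster reasoned that C1 is the electrophilic site of the cumulated system. It reasoned that the methyl group on C5 makes that alkene end the better donor, so the bond between these two should develop ahead of the other one; the premise about the methyl is probably mistaken, since a methyl tends to make the far alkene carbon the better donor, and here both ends carry an alkyl group. The forecaster thought C4 would be ready to bond only once C1 has pyramidalized, but mistook the geometry, since the linear C1 instead bends to become a trigonal planar carbonyl carbon. One transition state was expected, with a path in two distinguishable stages. On the height, the forecaster argued that the short tether and the incipient small ring should raise the barrier, while the cis alkene with its methyl donor should keep it within reach. The forecaster judged the transition state to be central.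

Now we walk the path, and we need our conventions. For the energies, barriers are counted from the minimum at the reactant end of the path; unless something else is named they are given in electronic energy, in the gas phase, at B3LYP-D3(BJ)/def2-SVP. For the bonds, by bond order is meant the Wiberg bond order in the IAO basis, by charge the IAO charge.

Where do the two closing contacts stand at the top of the climb? The calculation finds that at 32% of the stretch of the path in which the bonds change the electronic energy at B3LYP-D3(BJ)/def2-SVP in the gas phase is 27.4 kcal/mol above the minimum at the reactant end of the path, with C4-C2 at 2.14 Å (bond order 0.24), C5-C1 at 1.84 Å (0.53). This is the saddle point itself, and the calculation puts there a 27.4 kcal/mol barrier in electronic energy above the minimum at the reactant end of the path at B3LYP-D3(BJ)/def2-SVP in the gas phase. A single point on the same geometry gives a 29.8 kcal/mol barrier in electronic energy above the minimum at the reactant end of the path at ωB97M-V/def2-TZVP//B3LYP-D3(BJ)/def2-SVP in the gas phase. On the height: the blind forecast of 32.0 kcal/mol for the barrier in electronic energy above the minimum at the reactant end of the path at B3LYP-D3(BJ)/def2-SVP in the gas phase came out 4.6 kcal/mol too high.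

How far have the bond changes come at that place? On the position: the blind forecast that the transition state would be central holds: judged by how far the bond changes have come, the transition state is central.

Next we ask which of the two contacts moves ahead. On the sequence: the forecast that C5-C1 would change before C4-C2 along the path holds: along the path C5-C1 changes before C4-C2.

Is there a pause between the two closures? On the shape of the path: the forecast that the path would run in two stages does not hold: along the path the bonds change in one stage.

What remains is the product end, where we look at the ring of three and the ring of four once both contacts have closed. The calculation finds that at 100% of the stretch of the path in which the bonds change the electronic energy at B3LYP-D3(BJ)/def2-SVP in the gas phase is 8.1 kcal/mol above the minimum at the reactant end of the path, with C4-C2 at 1.63 Å (bond order 0.79), C5-C1 at 1.53 Å (0.93).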